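In `C=[CH:9][C:5](=[O:8])[NH:7]C>>[O+:8]#[C-:5].C=[CH:9][NH:7]C`, N7-C9 has to form, C5-C9 has to break and N7-C5 has to break. In this step a carbon-nitrogen bond forms, a carbon-carbon bond breaks, a carbon-nitrogen bond breaks and a carbon-oxygen double bond becomes a triple bond; the steps of its class, steps that start from one molecule, taken from a public data set and computed anew, all share this pattern of bonds between the same elements. For the class it counts which bonds change and which of them share an atom, nothing else in the molecule; no member has more than 10 non-hydrogen atoms. The starting material, `C=[CH:9][C:5](=[O:8])[NH:7]C`, is a secondary amide with a vinyl group on its carbonyl carbon. C5 is that carbonyl carbon: it carries O8 by a double bond, N7 by a single bond and C9 by a single bond, and it bears no hydrogen. N7 carries one hydrogen and a methyl group besides C5. C9 is the inner carbon of the vinyl group: it carries one hydrogen, and a double bond joins it to the methylene end. N7-C9 forms between the two atoms that were each tied to C5. C5-O8 becomes a triple bond. N7, C5 and C9 are the three atoms joined by these forming and breaking bonds; at the saddle point they form a ring, and O8 lies outside it. The products are two molecules: `[C-:5]#[O+:8]`, carbon monoxide, made of C5 and O8 alone, with a formal negative charge on C5 and a formal positive charge on O8; and `C=[CH:9][NH:7]C`, an enamine, in which N7 and C9 now bear each other in the place of C5. One level throughout, B3LYP-D3(BJ)/def2-SVP, geometries and harmonic frequencies included; 298.15 K, an ideal gas at 1 atm; in this class one molecule passes through the saddle point; each barrier is taken from the minimum at the reactant end of the path. The Gibbs free energy of activation is the electronic barrier plus the changes in zero-point energy and thermal enthalpy, plus the entropy term, which is minus the temperature times the change in entropy. This step's barrier: 96.6 kcal/mol in electronic energy, 94.0 kcal/mol in free energy; the correction is -2.6 kcal/mol. Four in five of 61 counted steps of the class show a correction from -3.4 kcal/mol to -1.4 kcal/mol, median -2.4 kcal/mol; this step's correction lies inside that range. A margin of 1.0 kcal/mol around the electronic barrier less 2.4 kcal/mol took in at least four in five of these steps: keep it for a further step. Here: 94.2 kcal/mol with the median correction, 94.0 kcal/mol by the calculation: 0.2 kcal/mol apart, inside the margin.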